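The forecaster could see the structures, the list of changing bonds, the level and the medium, but it could see no number from the calculation.

The reaction as drawn is `CC[CH:7]=[C:9]=O.CC(C(C)C)=[C:1]=[O:4]>>CC[C@@H:7]1[C:9](=O)[O:4]/[C:1]1=C(\C)C(C)C`. The step drawn here, read from left to right, is a [2+2] cycloaddition of two ketenes to a 4-alkylidene beta-lactone (the diketene type). Partner A is `CC[CH:7]=[C:9]=O`, which bears C7 and C9, and partner B is `CC(=[C:1]=[O:4])C(C)C`, which bears C1 and O4.

In partner A the ethyl group stands on C7. In partner B the methyl and isopropyl groups stand on the carbon next to C1. Two bonds form, C7-C1 and C9-O4. The drawn product has a four-membered ring with a carbon-carbon double bond leading out of it.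

The forecaster reasoned that C7 would attack C1 as a nucleophile. It expected O4 to close onto C9 at the other side of the ring. The forecaster thought that C7-C1 should come first because C1 should be a strong electrophile. It expected the carbon-oxygen closure to trail and to stay loose at the transition state. The forecaster guessed one distance for each of the two bonds on that picture, with C7-C1 partly formed and C9-O4 still long.

For the height of the step, the forecaster reasoned that two ketenes would have to approach in a crossed geometry. It expected the alkyl groups on both partners to slow the process. It reasoned that the ethyl group should make C7 a better nucleophile. The forecaster guessed a single figure for the barrier from the encounter complex. It expected an early transition state because it assumed an exothermic ring closure and a second bond that had only begun.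

Now to the computed structure, which has a single imaginary frequency of 223i cm-1. Two distances give the scale: a C7-C1 distance of 1.51 Å at the product end of the path and a C9-O4 distance of 1.38 Å. Against that scale, the calculation has a C7-C1 distance of 1.61 Å at the transition state. The forecast of 2.10 Å for C7-C1 came out 0.49 Å too long. At the oxygen end of the ring, the optimised geometry has a C9-O4 distance of 2.45 Å. The forecast of 2.60 Å for C9-O4 came out 0.15 Å too long, which counts as a hit.

Distances alone give a chemist only part of the story. Bond orders are Wiberg bond orders in the IAO basis and charges are IAO charges, at B3LYP-D3(BJ)/def2-SVP. The two new connections stand at C7-C1 with a bond order of 0.77 at the transition state and C9-O4 with a bond order of 0.15. The two old multiple bonds stand at C7-C9 with a bond order of 1.15 and C1-O4 with a bond order of 1.40. C7-C1 stands at 77% of its change in bond order, and C9-O4 stands at 14% of its change in bond order. On average the two forming bonds stand at 46% of their change in bond order. The blind forecast that the transition state would be early does not hold: this is a central transition state.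

Electrons also move from one molecule to the other. Partner A has given up 0.44 e of charge at the transition state, and partner B has taken up 0.44 e of charge at the transition state. For the oxygen, the calculation pairs O4 with a charge of -0.31 e at the reactant end of the path with O4 with a charge of -0.57 e at the transition state.

That leaves the energy of the step, the number a chemist at the bench asks about. The level is ωB97M-V/def2-TZVP//B3LYP-D3(BJ)/def2-SVP in the gas phase and the energies are given in free energy (harmonic, 1 atm), unless something else is named; a barrier is counted from the complex of the two partners. The electronic distortion energy of partner A at B3LYP-D3(BJ)/def2-SVP in the gas phase, 14.4 kcal/mol, is smaller than that of partner B, 37.5 kcal/mol. Against that cost stands an electronic interaction energy of -34.6 kcal/mol between the two distorted partners at the transition state at B3LYP-D3(BJ)/def2-SVP in the gas phase. In the calculation, the full step comes to a reaction energy of -23.6 kcal/mol in free energy (harmonic, 1 atm) between the minima at the two ends of the path at ωB97M-V/def2-TZVP//B3LYP-D3(BJ)/def2-SVP in the gas phase. The barrier in free energy (harmonic, 1 atm) above the complex of the two partners in the gas phase, always with the saddle point and the minima on both sides as optimised at B3LYP-D3(BJ)/def2-SVP, comes to 27.2 kcal/mol at B3LYP-D3(BJ)/def2-SVP, 28.9 kcal/mol at M06-2X/6-311+G(d,p), 29.1 kcal/mol at M06-2X/def2-TZVP, 23.1 kcal/mol at PBE0-D3(BJ)/def2-SVP and 28.3 kcal/mol at ωB97M-V/def2-TZVP. The blind forecast of 28.0 kcal/mol for the barrier in free energy (harmonic, 1 atm) above the complex of the two partners at ωB97M-V/def2-TZVP//B3LYP-D3(BJ)/def2-SVP in the gas phase came out 0.3 kcal/mol too low, which counts as a hit.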